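When sulfur takes hold of the far alkyne carbon in this step, has the old carbon-oxygen bond already begun to give way, and by how much? The reaction as drawn is `C[C:2](C)([C:6]#[CH:7])[O:1][S@:5](=O)C(F)F>>C[C:2](C)=[C:6]=[CH:7][S:5](=O)(C(F)F)=[O:1]`. As drawn, from left to right, this step is a [2,3] rearrangement of a propargyl sulfinate to an allenyl sulfone.

Begin with what the drawing can vouch for. C2 carries two methyl groups, the alkyne carbon C6 and the oxygen O1. O1 links C2 to S5, and S5 also bears a second oxygen and a difluoromethyl group. C7, the alkyne end, carries one hydrogen. One bond must form and one must break: C7-S5 forms, C2-O1 breaks. As drawn, C6-C2 rises to a double bond, O1-S5 rises to a double bond, and the triple bond C7-C6 becomes a double bond. The drawing leaves the timing open. Does anything sit between the breaking and the forming? In the calculation, the path runs in one stage.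

At the transition state the reacting atoms form a ring of five atoms: O1, S5, C7, C6 and C2. How stretched is that ring? The carbon-oxygen bond begins with C2-O1 measuring 1.46 Å at the reactant end of the path, and the new bond ends with C7-S5 measuring 1.79 Å at the product end of the path. Between those ends, the saddle point has lengths of 2.44 Å for C7-S5 and 2.02 Å for C2-O1 at the transition state. A comparison of the two needs a common scale, and here bond orders are Wiberg bond orders in the IAO basis and charges are IAO charges, at B3LYP-D3(BJ)/def2-SVP. C2-O1 has covered 61% of the way to its product bond order at the transition state, and C7-S5 has covered 30% of the way to its product bond order. That settles the opening question: along the path C2-O1 changes before C7-S5. And where does the whole step stand? On average the two forming and breaking bonds stand at 46% of their change in bond order at the transition state, and the saddle point is central.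

What has the carbon chain done by then? The optimised structure has a bond order of 2.45 for C7-C6 at the transition state and a bond order of 1.32 for C6-C2. Which motion carries the system across? The saddle point has a single imaginary frequency of 302i cm-1, and in that motion C2-O1 makes up 65% of the stretching of the two forming and breaking bonds in the imaginary mode.

Where does the electron density of the breaking bond go? O1 carries a charge of -0.58 e on O1 at the reactant end of the path and a charge of -0.77 e on O1 at the transition state. C2, its old partner, carries a charge of 0.23 e on C2 at the reactant end of the path and a charge of 0.21 e on C2 at the transition state. S5 shows a charge of 1.21 e on S5 at the reactant end of the path and a charge of 1.42 e on S5 at the transition state.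

One thing remains to be known: the cost of the crossing. For the energies, energies are given in electronic energy at ωB97M-V/def2-TZVP//B3LYP-D3(BJ)/def2-SVP in the gas phase and a barrier is counted from the reactant at its lowest located minimum, unless something else is named. The calculation gives a 30.5 kcal/mol barrier at ωB97M-V/def2-TZVP//B3LYP-D3(BJ)/def2-SVP in the gas phase, in electronic energy, above the reactant at its lowest located minimum. The step ends with a reaction energy of -12.4 kcal/mol at ωB97M-V/def2-TZVP//B3LYP-D3(BJ)/def2-SVP in the gas phase, in electronic energy, between the reactant and the product, each at its lowest located minimum.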